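One new bond has to be made in `COc1cccc(/[C:5]([CH:4]=[CH2:1])=[CH:7]/[CH:3]=[C:9]=O)c1>>COc1cccc([C:5]2=[CH:4][CH2:1][C:9](=O)[CH:3]=[CH:7]2)c1`, and that is C9-C1. No bond breaks outright. C9-C3, C7-C5 and C4-C1 each drop to a single bond, while C3-C7 and C5-C4 each rise to a double bond. Go round the product and C1, C4, C5, C7, C3 and C9 make up a six-membered ring. The ketene carbon C9 ends up as the ketone carbon of that ring, and the aryl ring with its methoxy group is bonded to C5 on both sides of the arrow.

As drawn, from left to right, this step is a six-electron ring closure of a dienylketene to a cyclohexa-2,4-dienone.

Anyone planning a route around this closure has three plain questions. How high is the barrier? What is the reaction energy? And how far do those two numbers differ from one level of theory to the next?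

The saddle point and the minima on both sides were optimised at B3LYP-D3(BJ)/def2-SVP, and every other level here is a single-point energy on those structures. Unless something else is named, an energy here is an electronic energy at B3LYP-D3(BJ)/def2-SVP in the gas phase, and a barrier is counted from the minimum at the reactant end of the path.

Start with the level of the geometry, where the closure has a barrier in electronic energy above the minimum at the reactant end of the path at B3LYP-D3(BJ)/def2-SVP in the gas phase that comes to 6.8 kcal/mol. The ring product comes with a reaction energy in electronic energy between the minima at the two ends of the path at B3LYP-D3(BJ)/def2-SVP in the gas phase that comes to -28.5 kcal/mol.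

Now keep the method and change the basis set. The closure then has a barrier in electronic energy above the minimum at the reactant end of the path at B3LYP-D3(BJ)/def2-TZVP//B3LYP-D3(BJ)/def2-SVP in the gas phase that comes to 7.7 kcal/mol. For the ring product the calculation gives a reaction energy in electronic energy between the minima at the two ends of the path at B3LYP-D3(BJ)/def2-TZVP//B3LYP-D3(BJ)/def2-SVP in the gas phase that comes to -26.3 kcal/mol. Going from B3LYP-D3(BJ)/def2-SVP to B3LYP-D3(BJ)/def2-TZVP//B3LYP-D3(BJ)/def2-SVP, in electronic energy in the gas phase, moves the barrier, counted from the minimum at the reactant end of the path, by 0.9 kcal/mol, which counts as about the same.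

Turn to a second method, beginning with the basis set used for the geometry. Here the closure has a barrier in electronic energy above the minimum at the reactant end of the path at PBE0-D3(BJ)/def2-SVP//B3LYP-D3(BJ)/def2-SVP in the gas phase that comes to 6.0 kcal/mol. The ring product comes with a reaction energy in electronic energy between the minima at the two ends of the path at PBE0-D3(BJ)/def2-SVP//B3LYP-D3(BJ)/def2-SVP in the gas phase that comes to -32.6 kcal/mol. Going from B3LYP-D3(BJ)/def2-SVP to PBE0-D3(BJ)/def2-SVP//B3LYP-D3(BJ)/def2-SVP, in electronic energy in the gas phase, moves the barrier, counted from the minimum at the reactant end of the path, by 0.8 kcal/mol, which counts as about the same.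

Swap the basis set once again. The closure now has a barrier in electronic energy above the minimum at the reactant end of the path at PBE0-D3(BJ)/def2-TZVP//B3LYP-D3(BJ)/def2-SVP in the gas phase that comes to 6.5 kcal/mol. The ring product stands at a reaction energy in electronic energy between the minima at the two ends of the path at PBE0-D3(BJ)/def2-TZVP//B3LYP-D3(BJ)/def2-SVP in the gas phase that comes to -30.7 kcal/mol. Going from B3LYP-D3(BJ)/def2-SVP to PBE0-D3(BJ)/def2-TZVP//B3LYP-D3(BJ)/def2-SVP, in electronic energy in the gas phase, moves the barrier, counted from the minimum at the reactant end of the path, by 0.3 kcal/mol, which counts as about the same.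

A third method remains, taken in the same order of basis sets. Its first entry for the closure is a barrier in electronic energy above the minimum at the reactant end of the path at ωB97X-D/def2-SVP//B3LYP-D3(BJ)/def2-SVP in the gas phase that comes to 9.8 kcal/mol. The ring product has a reaction energy in electronic energy between the minima at the two ends of the path at ωB97X-D/def2-SVP//B3LYP-D3(BJ)/def2-SVP in the gas phase that comes to -31.5 kcal/mol. Going from B3LYP-D3(BJ)/def2-SVP to ωB97X-D/def2-SVP//B3LYP-D3(BJ)/def2-SVP, in electronic energy in the gas phase, raises the barrier, counted from the minimum at the reactant end of the path, by 3.0 kcal/mol.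

The last pairing gives the closure a barrier in electronic energy above the minimum at the reactant end of the path at ωB97X-D/def2-TZVP//B3LYP-D3(BJ)/def2-SVP in the gas phase that comes to 10.7 kcal/mol. The ring product comes with a reaction energy in electronic energy between the minima at the two ends of the path at ωB97X-D/def2-TZVP//B3LYP-D3(BJ)/def2-SVP in the gas phase that comes to -29.1 kcal/mol. Going from B3LYP-D3(BJ)/def2-SVP to ωB97X-D/def2-TZVP//B3LYP-D3(BJ)/def2-SVP, in electronic energy in the gas phase, raises the barrier, counted from the minimum at the reactant end of the path, by 3.9 kcal/mol.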